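The reactant end of this path holds two molecules: the alkyne `C[C:2]#[C:7]C` and the sulfenic acid `[OH:5][S:3]c1ccco1`. The alkyne is symmetric as drawn, with a methyl group on each carbon of the triple bond, and the labels tell those two carbons apart as C2 and C7. The acid contains a ring of five atoms, one of them oxygen. Its sulfur, S3, is bonded to that ring and to O5, and O5 carries H5. With these labels the reaction as drawn is `C[C:2]#[C:7]C.c1coc([S:3][OH:5])c1>>C/[CH:2]=[C:7](\C)[S@@:3](c1ccco1)=[O:5]`. As drawn, from left to right, this step is a syn addition of a sulfenic acid to an alkyne over five centres, giving the vinyl sulfoxide.

Reading the two sides against each other settles what must happen to the bonds. H5 stands on O5 at the left and on C2 at the right, so C2-H5 forms and O5-H5 breaks. S3 has no bond to C7 at the left and one at the right, so C7-S3 forms. Two bonds form, then, and one breaks, and the two new bonds both join the two molecules. C2-C7 is drawn triple at the left and double at the right, and S3-O5 is drawn single at the left and double at the right. The methyl groups on C2 and C7 and the ring on S3 keep their bonds as drawn.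

Two conventions apply from here on. Unless something else is named, an energy here is an electronic energy at B3LYP-D3(BJ)/def2-SVP in the gas phase and a barrier is counted from the complex of the two partners. By bond order is meant the Wiberg bond order in the IAO basis.

The atoms to look at are H5, with its distances to O5 and C2, and S3, with its distance to C7. The point at 3% of the stretch of the path in which the bonds change has an electronic energy at B3LYP-D3(BJ)/def2-SVP in the gas phase of 11.8 kcal/mol above the complex of the two partners, with 1.88 Å for C2-H5 (bond order 0.08), 2.80 Å for C7-S3 (0.06), 0.99 Å for O5-H5 (0.77).

Where does the transition state lie? The transition state lies at 41% of the stretch of the path in which the bonds change. The climb to that saddle point comes out as a 23.9 kcal/mol barrier at B3LYP-D3(BJ)/def2-SVP in the gas phase, in electronic energy, above the complex of the two partners. Beside it stands a 27.6 kcal/mol barrier at ωB97M-V/def2-TZVP//B3LYP-D3(BJ)/def2-SVP in the gas phase, in electronic energy, above the complex of the two partners.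

How far have the forming and breaking bonds come at that saddle point? Early or late is judged here by the bond orders: on average the three forming and breaking bonds have come 43% of their way at the transition state (early under 40%, late over 60%), which makes it central; the place on the way, in per cent of the stretch, is a second measure.

H5 is the atom shared by O5-H5 and C2-H5. Do these two bonds change together or one after the other? Along the path O5-H5 and C2-H5 change together. At the transition state, O5-H5 and C2-H5 are about equally far along. Along the path the bonds change in one stage.

Where along the stretch does C7-S3 reach its midpoint? C7-S3 reaches half of its change at 45% of the stretch of the path in which the bonds change.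

Then the bonds to look at are O5-H5 and C7-S3. The point at 73% of the stretch of the path in which the bonds change has an electronic energy at B3LYP-D3(BJ)/def2-SVP in the gas phase of 9.3 kcal/mol above the complex of the two partners, with 1.12 Å for C2-H5 (bond order 0.81), 2.13 Å for C7-S3 (0.65), 1.73 Å for O5-H5 (0.10). The point at 73% of that stretch is not the path's end: its energy stands 16.5 kcal/mol above the minimum at the product end of the path. The calculation gives a reaction energy of -7.2 kcal/mol at B3LYP-D3(BJ)/def2-SVP in the gas phase, in electronic energy, between the minima at the two ends of the path. The def2-SVP basis is too small for the bonds of oxidised sulfur. B3LYP-D3(BJ)/def2-SVP puts this step's reaction energy too high: on the same geometries ωB97M-V/def2-TZVP gives -14.4 kcal/mol.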